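I start from the bare structures: `C[C:1](=O)[O:4][N-:9][C:2](=[O:3])[c:7]1ccncc1>>C[C:1](=O)[O-:4].c1c[c:7]([N:9]=[C:2]=[O:3])ccn1`. As drawn, from left to right, this step is a Lossen rearrangement of an O-acyl hydroxamate anion to an isocyanate and a carboxylate ion.

The forecaster thought straight away that the acetate group should leave N9 easily. It reasoned that a polar continuum would help that departure. The forecaster expected this to hold the barrier down.

I read the drawing myself. N9 carries the negative charge and sits between C2 and O4. C7 is the ring carbon attached to C2. C7-N9 has to form, and C7-C2 and N9-O4 have to break.

The forecaster pictured one motion, with C7 moving from C2 to N9 as N9-O4 broke. It argued that the ring nitrogen would draw density away from C7. It reasoned that this ring should migrate more reluctantly than a plain phenyl ring, and that this would raise the barrier. The forecaster concluded that those two effects would fix the barrier between them.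

The lengths came next in its reasoning. The forecaster expected C7-C2 to be stretched past a normal single bond and still unbroken. N9-O4 should be elongated too. The forecaster reasoned that the acetate group would have to be leaving already, to make the nitrogen electrophilic enough to draw the ring over. It expected C7-N9 to be partly formed. The forecaster concluded that the transition state should be central, with each changing bond near the middle of its change.

Now I turn to the calculation. The saddle point has a single imaginary frequency of 565i cm-1.

I take the carbon-carbon bond that has to break. The optimised structures have C7-C2 measuring 1.52 Å at the reactant end of the path and C7-C2 measuring 1.66 Å at the transition state. The forecast of 1.90 Å for C7-C2 was 0.24 Å too long.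

Now the nitrogen-oxygen bond. Along the path I read N9-O4 measuring 1.44 Å at the reactant end of the path and N9-O4 measuring 2.14 Å at the transition state. For this bond, the forecast of 1.95 Å for N9-O4 was 0.19 Å too short.

The new bond comes next. The computed geometry has C7-N9 measuring 1.91 Å and C7-N9 measuring 1.39 Å at the product end of the path.

Lengths are settled, so I move to bond orders. The bond orders are of Wiberg's kind, in the IAO basis and the charges are IAO charges, at B3LYP-D3(BJ)/ma-def2-SVP (with p functions on hydrogen). The forming bond stands at a bond order of 0.37 for C7-N9 at the transition state, beside a bond order of 0.61 for C7-C2 and a bond order of 0.26 for N9-O4.

I count the way covered, bond by bond. C7-N9 has covered 34% of the way to its product bond order. C7-C2 has covered 38% of the way to its product bond order. N9-O4 has covered 72% of the way to its product bond order. That is further along than the forecaster's guess, which put each changing bond near the middle of its change. The three forming and breaking bonds have made 48% of their change in bond order on average. On the position of the saddle point: the blind forecast that the transition state would be central holds: the transition state is central.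

I commit to the sequence now. The path has a single stage. Along the path C7-N9 lags behind N9-O4, and along the path C7-C2 lags behind N9-O4. Along the path C7-C2 and C7-N9 change together. The path also carries a synchronicity of 0.75 at the transition state.

Then the imaginary mode itself. Of the stretching of the three forming and breaking bonds in the imaginary mode, N9-O4 makes up 46%. Of the stretching of the three forming and breaking bonds in the imaginary mode, C7-N9 makes up 42%. Of the stretching of the three forming and breaking bonds in the imaginary mode, C7-C2 makes up 12%.

In the product, C2 sits between N9 and O3 with two double bonds. The computed bond orders around it are a bond order of 1.68 for C2-N9 at the transition state and a bond order of 1.61 for C2-O3, and the carboxylate end has a bond order of 1.38 for C1-O4.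

Charges come next, atom by atom. For the departing oxygen I note O4 with a charge of -0.27 e at the reactant end of the path and O4 with a charge of -0.58 e at the transition state. The nitrogen shows N9 with a charge of -0.38 e at the reactant end of the path and N9 with a charge of -0.29 e at the transition state.

Only now do I ask for energies. Unless something else is named, an energy here is an electronic energy at M06-2X/def2-TZVP on geometries from B3LYP-D3(BJ)/ma-def2-SVP (with p functions on hydrogen) in a conductor-like polarizable continuum model of water, and a barrier is counted from the minimum at the reactant end of the path; the geometries were optimised in that medium too. The overall step has a reaction energy of -30.9 kcal/mol in electronic energy between the minima at the two ends of the path at M06-2X/def2-TZVP//B3LYP-D3(BJ)/ma-def2-SVP (with p functions on hydrogen) in a conductor-like polarizable continuum model of water.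

The medium enters next. Going from the gas phase to a conductor-like polarizable continuum model of water at B3LYP-D3(BJ)/ma-def2-SVP (with p functions on hydrogen), both on the geometries optimised in a conductor-like polarizable continuum model of water, in electronic energy, lowers the barrier, counted from the reactant at its lowest located minimum, by 3.5 kcal/mol.

Now the barrier itself. Keeping the structures of the saddle point and of the minima on both sides as B3LYP-D3(BJ)/ma-def2-SVP (with p functions on hydrogen) gave them, the barrier in electronic energy above the minimum at the reactant end of the path in a conductor-like polarizable continuum model of water is 29.6 kcal/mol at B3LYP-D3(BJ)/ma-def2-SVP (with p functions on hydrogen), 30.9 kcal/mol at PBE0-D3(BJ)/def2-TZVP, 33.0 kcal/mol at ωB97M-V/def2-TZVP, 31.9 kcal/mol at ωB97X-D/def2-TZVP and 34.2 kcal/mol at M06-2X/def2-TZVP. The blind forecast of 24.0 kcal/mol for the barrier in electronic energy above the minimum at the reactant end of the path at M06-2X/def2-TZVP//B3LYP-D3(BJ)/ma-def2-SVP (with p functions on hydrogen) in a conductor-like polarizable continuum model of water was 10.2 kcal/mol too low.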